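Let us take this one slowly. What could the forecaster see? The two drawings, the list of bonds that change, and the method. The reactant is `C[C:6](C)([OH:7])[C:4]1(C)C[O:9]1`. The product is `C[C:6]1(C)[O:9]C[C:4]1(C)[OH:7]`. What could it not see? Any number from the calculation.

Read the drawings yourself. In the reactant, C4 sits in a three-membered ring with O9 and a methylene carbon, and it carries a methyl group. Its neighbour C6 carries two methyl groups and the hydroxyl oxygen O7. In the product, O9 is bonded to C6 inside a four-membered ring, and O7 with its hydrogen stands on C4. So C4-O7 forms, C6-O9 forms, C4-O9 breaks and C6-O7 breaks. The four reacting atoms make a ring of four at the transition state.

How did the reasoning go from there? The forecaster reasoned that the two rings and the two alcohols should weigh about the same in energy. It reasoned that an exchange between such evenly matched sides should have a central transition state. The forecaster thought that the methyl-bearing carbons could carry positive character, so that breaking at C4-O9 should run slightly ahead of making at C6-O9. It therefore expected the C4-O9 distance to be somewhat shorter than the C6-O9 distance at the transition state. On the barrier, the forecaster argued that four bonds reorganising at once, with no acid or base to help, should cost a great deal.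

Now to the calculation, geometry first. At the saddle point it gives 1.72 Å for C4-O7 and 2.45 Å for C6-O9 and 2.07 Å for C4-O9 and 1.93 Å for C6-O7 at the transition state. How far has each bond changed? One definition before the answer: by bond order is meant the Wiberg bond order in the IAO basis, by charge the IAO charge, at B3LYP-D3(BJ)/def2-SVP on the data set's geometries. On the two bonds to O9: C4-O9 has made 79% of its change in bond order at the transition state, and C6-O9 has made 17% of its change in bond order. On the two bonds to O7: C4-O7 has made 58% of its change in bond order, and C6-O7 has made 59% of its change in bond order. Over all four, on average the four forming and breaking bonds stand at 53% of their change in bond order. The calculation also gives a synchronicity of 0.77 at the transition state. Where does the charge sit? The calculation puts -0.67 e on O9 at the transition state and -0.55 e on O7, and on the carbons 0.23 e on C4 and 0.28 e on C6.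

How high is the saddle point? A word on conventions: the level is B3LYP-D3/TZVP in the gas phase and the energies are given in electronic energy, unless something else is named; a barrier is counted from the reactant as the data set optimised it on its own. The saddle point and the energies, at B3LYP-D3/TZVP, come from the RGD1 data set, which assigned the saddle point to this reaction with a trained classifier and reports no path followed from it at a DFT level; ours, on the data set's geometries, are the bond orders and charges, at B3LYP-D3(BJ)/def2-SVP. The calculation gives a barrier in electronic energy at B3LYP-D3/TZVP in the gas phase (above the reactant as the data set optimised it on its own) that comes to 68.2 kcal/mol. For the balance between the two sides it gives a reaction energy in electronic energy at B3LYP-D3/TZVP in the gas phase (between the molecules of the two sides, each as the data set optimised it on its own) that comes to -0.7 kcal/mol. For the way back it gives a reverse barrier of 68.9 kcal/mol in electronic energy at B3LYP-D3/TZVP in the gas phase (above the product as the data set optimised it on its own).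

Now the verdicts, one item after another. On the position of the transition state: the blind forecast that the transition state would be central holds: the transition state is central. On the bond that breaks at O9: the blind forecast of 1.95 Å for C4-O9 at the transition state came out 0.12 Å too short, which counts as a hit. On the bond that forms at O9: the forecast of 2.05 Å for C6-O9 came out 0.40 Å too short. On the barrier: the blind forecast of 46.0 kcal/mol for the barrier in electronic energy at B3LYP-D3/TZVP in the gas phase (above the reactant as the data set optimised it on its own) came out 22.2 kcal/mol too low.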